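Notes to self on a small ring that can split two ways. The starting structure is `CCC[C@:2]1(c2ccccc2)[CH2:8][C:7](=O)[O:1]1`, a four-membered ring made of C2, C8, C7 and O1. C2 carries a phenyl group and a propyl chain, and inside the ring it is bonded to O1 and to the methylene carbon C8. C7 is a carbonyl carbon, bonded to O1 and C8 in the ring, with a doubly bonded oxygen of its own outside it. C2 has no hydrogen on it.

The ring can be cut across the middle in two ways, and each cut leaves two molecules. On the loss of a ketene path, `CCC[C@:2]1(c2ccccc2)[CH2:8][C:7](=O)[O:1]1>>CCC[C:2](c1ccccc1)=[O:1].O=[C:7]=[CH2:8]`, C8-C2 and O1-C7 break. C8-C7 rises to a double bond and C2-O1 rises to a double bond. The products are `CCCC(=O)c1ccccc1` and `C=C=O`. On the loss of carbon dioxide path, `CCC[C@:2]1(c2ccccc2)[CH2:8][C:7](=O)[O:1]1>>CCC[C:2](c1ccccc1)=[CH2:8].O=[C:7]=[O:1]`, C8-C7 and C2-O1 break. C8-C2 rises to a double bond and O1-C7 rises to a double bond. The products are `C=C(CCC)c1ccccc1` and `O=C=O`. The pair of bonds that breaks on one path is the pair that rises to double bonds on the other.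

The forecaster reasoned that C2-O1 would be the bond most willing to stretch on the carbon dioxide path. It reasoned that positive character developing at C2 would spread into the phenyl ring. The forecaster thought that both fragments of that path would be comfortable ones. For the ketene path the forecaster expected that neither the phenyl group nor the propyl chain would help. The forecaster argued that ketene would be a high-energy product, and it judged that this transition state should lie above the other one. The forecaster expected that loss of carbon dioxide would be clearly favoured, and it guessed a size for the gap.

Barriers are counted from the reactant at its lowest located minimum; unless something else is named they are given in electronic energy, in the gas phase, at ωB97M-V/def2-TZVP//B3LYP-D3(BJ)/def2-SVP. On the ordering of the two barriers, the blind forecast that the loss of carbon dioxide path would have the lower barrier holds: the barrier in electronic energy above the reactant at its lowest located minimum at ωB97M-V/def2-TZVP//B3LYP-D3(BJ)/def2-SVP in the gas phase on the loss of a ketene path, 54.5 kcal/mol, is higher than that on the loss of carbon dioxide path, 38.0 kcal/mol. The blind forecast of 12.0 kcal/mol for the gap by which the loss of carbon dioxide path would lie below the other, both barriers taken in electronic energy above the reactant at its lowest located minimum at ωB97M-V/def2-TZVP//B3LYP-D3(BJ)/def2-SVP in the gas phase, came out 4.5 kcal/mol too small.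

Next, the two transition states, one path at a time. Bond orders are Wiberg bond orders in the IAO basis, at B3LYP-D3(BJ)/def2-SVP.

Start with the loss of a ketene path. Its transition state has lengths of 2.42 Å for C8-C2 and 1.60 Å for O1-C7 at the transition state of the loss of a ketene path. In bond order terms, C8-C2 has made 70% of its change in bond order, and O1-C7 has made 41% of its change in bond order. At the transition state of the loss of a ketene path, O1-C7 is less advanced than C8-C2.

Now the other pair of ring bonds. The optimised structure on the loss of carbon dioxide path has lengths of 1.69 Å for C8-C7 and 2.29 Å for C2-O1 at the transition state of the loss of carbon dioxide path. C8-C7 has made 29% of its change in bond order, and C2-O1 has made 84% of its change in bond order. C2-O1 is further along than C8-C7 at the transition state of the loss of carbon dioxide path. As for position along the path, the transition state is central in both paths.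

Setting the two paths side by side, the loss of carbon dioxide path is favoured over the loss of a ketene path, of the paths computed, and the barrier in electronic energy above the reactant at its lowest located minimum at ωB97M-V/def2-TZVP//B3LYP-D3(BJ)/def2-SVP in the gas phase of the loss of a ketene path lies 16.5 kcal/mol above that of the loss of carbon dioxide path.

What about the separated products? The reaction energy in electronic energy between the separate, relaxed molecules of the two sides at ωB97M-V/def2-TZVP//B3LYP-D3(BJ)/def2-SVP in the gas phase on the loss of carbon dioxide path, -6.4 kcal/mol, is lower than that on the loss of a ketene path, 27.6 kcal/mol.

The calculation also has a second pair of barriers: the barrier in electronic energy above the reactant at its lowest located minimum at B3LYP-D3(BJ)/def2-SVP in the gas phase on the loss of carbon dioxide path, 31.4 kcal/mol, is lower than that on the loss of a ketene path, 47.4 kcal/mol.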